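Which groups sit on or next to the reacting atoms of this step, `CC(=O)O/[CH:3]=[CH:2]/COC/[CH:4]=[CH:1]/[CH:5]=[CH2:8]>>CC(=O)O[C@H:3]1[CH2:8][CH:5]=[CH:1][C@H:4]2COC[C@@H:2]21`?

As drawn, from left to right, this step is an intramolecular Diels-Alder reaction.

The reactant `[CH2:8]=[CH:5]/[CH:1]=[CH:4]/COC/[CH:2]=[CH:3]/OC(C)=O` is a single open chain. C3 carries the acetoxy group through its oxygen and is double-bonded to C2. C2 carries a methylene group, joined through an ether oxygen to a second methylene group on C4. C4 is double-bonded to C1, C1 is singly bonded to C5, and C5 is double-bonded to C8, the methylene carbon at the end of the chain.

Which bonds are new on the product side? C8-C3 forms, and C4-C2 forms.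

Which double bonds are gone? C3-C2 drops to a single bond. C8-C5 drops to a single bond. C1-C4 drops to a single bond. In their place, C5-C1 rises to a double bond.

What does the product look like? The product `CC(=O)O[C@H:3]1[CH2:8][CH:5]=[CH:1][C@H:4]2COC[C@H:2]12` has two fused rings. The six-membered ring runs through the carbons C3, C8, C5, C1, C4 and C2. The five-membered ring holds C4, C2, the two methylene groups and the ether oxygen. The acetoxy group stands on C3, beside the ring-fusion carbon C2.

A reaction energy is the difference between the reactant and the product, each at its lowest located minimum; all energies are electronic energies in the gas phase; both levels are run on one set of geometries, from B3LYP-D3(BJ)/def2-SVP.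

At M06-2X/def2-TZVP this step's reaction energy is -34.2 kcal/mol; at ωB97M-V/def2-TZVP it is -38.0 kcal/mol; that is a shift of -3.8 kcal/mol.

Within the class, over 360 counted steps, the same change of level shifts the reaction energy by -3.2 kcal/mol in the median, by -4.0 kcal/mol to -2.5 kcal/mol in eight of ten; among those counted, this step lies inside that span.

Given a further step of the class, the estimate of the reaction energy at ωB97M-V/def2-TZVP is the value at M06-2X/def2-TZVP less 3.2 kcal/mol, usually to within 0.8 kcal/mol, that span's farthest reach from its median; the margin is on the shift between the two levels alone, not on how accurate either level is.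

Applied to this step, the rule turns -34.2 kcal/mol into -37.4 kcal/mol (less 3.2 kcal/mol), against -38.0 kcal/mol at ωB97M-V/def2-TZVP, a gap of 0.6 kcal/mol, inside the margin.

How often such an estimate holds was counted on some computed cases of the class; for further cases it may hold less often.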